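The structures as drawn, `c1c2c(C(=O)N(C[CH:8]=[CH2:1])c3[c:9]c(CC(C)C)cc(c3)C(O)=O)cn(C(=O)C)c2ccc1>>CC(n1cc(C(=O)N2C[CH:8][CH2:1][c:9]3c(CC(C)C)cc(C(O)=O)cc23)c2c1cccc2)=O`, put the radical on C9, an aromatic ring carbon flanked by the ring carbon that bears the amide nitrogen and the ring carbon that bears the isobutyl group. That nitrogen also carries the acetylindole carbonyl and the allyl group, whose terminal methylene C1 is double-bonded to C8. The new bond is C1-C9, C1-C8 becomes a single bond, and in the product C8 carries the radical. In kind, the step is a six-membered ring closure by an aryl radical on an allyl group.

From the structures one would expect a small intrinsic barrier for an aryl radical adding to a terminal alkene. The forecaster reasoned that converting a pi bond into a sigma bond to an aromatic carbon would be strongly exothermic. The three-atom tether should add a cost, and the forecaster judged that the tertiary amide would stiffen it. The forecaster expected some reorganisation of the reactant to count in the barrier, and it expected a barrier above that of a simple addition. The forecaster reasoned that an early transition state would keep C1-C9 long and that the tether would make it slightly tighter than in an unconstrained addition.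

What does the saddle point look like? The calculation finds C1-C9 at 2.34 Å in the transition structure, beside C1-C8 measuring 1.34 Å in the transition state. The guess of 2.31 Å for C1-C9 was 0.03 Å too short. For comparison, the optimised structures on either side give C1-C8 measuring 1.32 Å at the reactant end, C1-C8 measuring 1.49 Å at the end of the path and C1-C9 measuring 1.51 Å at the path's end.

How high is the climb? Energies are gas-phase electronic energy, measured from the path's first minimum. OrbMol v2 (a neural network potential) produced coordinates and energies. The closure of the ring comes with a barrier of 4.2 kcal/mol. The blind forecast of 8.0 kcal/mol for the barrier was 3.8 kcal/mol too high. The step as a whole has a reaction energy of -39.5 kcal/mol, from start to end of the path. The path started from one starting conformer. The potential was trained to match ωB97M-V in def2-TZVPD.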